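Student: If I only have the drawing of `[H]/N=C(\CCN)C(=C)C`, how do I work out how it falls apart into `C=C(C)C(=C)N` and `C=N`, and how high the climb is?

Tutor: Begin with what sits where. The labelled reaction is `[H]/[N:9]=[C:7](/C(=C)C)[CH2:2][CH2:3][NH2:6]>>C=C(C)[C:7]([NH2:9])=[CH2:2].[NH:6]=[CH2:3]`. C7 is the imine carbon. It carries the imine nitrogen N9, an isopropenyl group, and the methylene C2. C2 is joined to a second methylene, C3, and C3 bears the primary amine nitrogen N6, one of whose hydrogens is H6. Count round from H6 through N6, C3, C2, C7 and N9, and you have the six atoms that form the ring at the transition state.

Now the bonds. N9-H6 forms. N6-H6 breaks, and C2-C3 breaks as well. C3-N6 rises to a double bond, C2-C7 rises to a double bond, and C7-N9 drops to a single bond. One molecule becomes two.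

What would one expect from the drawing alone? A forecaster reasoned that cutting a saturated carbon-carbon bond in a neutral framework should be costly, and that making two molecules out of one should leave the products above the reactant in energy. It reasoned that the isopropenyl group would end up conjugated with the new double bond, which should ease the climb somewhat. From these points the forecaster expected a high barrier. The forecaster thought the hydrogen motion would be the leading component, with N6-H6 changing before N9-H6. The forecaster argued that an energy-consuming step should have a product-like, late transition state. It expected one transition state and no intermediate, so the path should run in one stage.

Now walk along the computed path. Two conventions come before anything else: energies are given in electronic energy at B3LYP-D3(BJ)/def2-SVP in the gas phase, unless something else is named, and a barrier is counted from the minimum at the reactant end of the path, and bond orders are Wiberg bond orders in the IAO basis.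

Look at the top of the path, and there at where H6 stands between its two nitrogens and at the distance between the two methylenes: at 67% of the stretch of the path in which the bonds change the electronic energy at B3LYP-D3(BJ)/def2-SVP in the gas phase is 41.7 kcal/mol above the minimum at the reactant end of the path, with N9-H6 at 1.35 Å (bond order 0.39), N6-H6 at 1.24 Å (0.51), C2-C3 at 2.32 Å (0.34). The guess that the hydrogen motion would lead does not hold: here the breaking of C2-C3 is further along than the transfer of H6. As a height, the calculation gives a barrier of 41.7 kcal/mol in electronic energy above the minimum at the reactant end of the path at B3LYP-D3(BJ)/def2-SVP in the gas phase. On the same geometries, the second method yields a barrier of 49.6 kcal/mol in electronic energy above the minimum at the reactant end of the path at ωB97M-V/def2-TZVP//B3LYP-D3(BJ)/def2-SVP in the gas phase. Regarding the height, the blind forecast of 38.0 kcal/mol for the barrier in electronic energy above the minimum at the reactant end of the path at B3LYP-D3(BJ)/def2-SVP in the gas phase came out 3.7 kcal/mol too low.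

Where along the bond changes does this top sit? The blind forecast that the transition state would be late does not hold: judged by how far the bond changes have come, the transition state is central.

Do the two bonds to H6 change one after the other? On that sequence, the forecast that N6-H6 would change before N9-H6 along the path stays open: the calculation does not settle it.

How many stages does the path have? The forecast that the path would run in one stage holds: the path runs in one stage.

What remains is the product end. Look there at which nitrogen has H6 and at how distant C3 now is from C2: at 97% of the stretch of the path in which the bonds change the electronic energy at B3LYP-D3(BJ)/def2-SVP in the gas phase is 28.2 kcal/mol above the minimum at the reactant end of the path, with N9-H6 at 1.05 Å (bond order 0.81), N6-H6 at 1.81 Å (0.10), C2-C3 at 2.52 Å (0.09).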